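`CC[C:5]#[N+:3][O-:8].FC(F)(F)[C:9]#[CH:6]>>CC[c:5]1[n:3][o:8][c:9](C(F)(F)F)[cH:6]1`

`CC[C:5]#[N+:3][O-:8].COB(OC)[C:9]#[CH:6]>>CC[c:5]1[n:3][o:8][c:9](B(OC)OC)[cH:6]1`

Each of the two reactions drawn here, read from left to right, is a 1,3-dipolar cycloaddition of a nitrile oxide to an alkyne.

The single change between the two structures is the group on C9 of the alkyne: a trifluoromethyl group in the trifluoromethyl member, attached through its carbon, and a dimethoxyboryl group in the dimethoxyboryl member, attached through boron, which carries two methoxy groups. The other alkyne carbon, C6, bears a hydrogen atom in both members. The second reactant is one and the same molecule in both: a nitrile oxide with an ethyl group on C5 and a chain of C5, N3 and O8, with the formal positive charge on N3 and the formal negative charge on O8. For both members, two bonds form, C5-C6 and O8-C9, and no bond breaks as drawn. C5-N3 and C6-C9, each drawn as a triple bond in its reactant, stand as bonds of the new ring in the product. C9 gains a bond in the reaction, and the changed group sits directly on that reacting atom. Each product is an isoxazole, a ring of five atoms running C5, N3, O8, C9, C6. It bears the ethyl group on C5, a hydrogen atom on C6 and the changed group on C9, which is bonded to O8 in the ring.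

No lower barrier is named where the two lie within 1.0 kcal/mol; each structure is optimised at B3LYP-D3(BJ)/def2-SVP, and the harmonic frequencies are computed on it at the same level; the two barriers have the same kind of zero: the separated molecules; all barriers here come from one level, B3LYP-D3(BJ)/def2-SVP, in the gas phase; 298.15 K and 1 atm, ideal gas, are the conditions of the free energies; at the saddle point the two molecules move as one: of two molecules' translation and rotation only one molecule's is left, and the free energy counts that loss where the electronic energy does not.

For the trifluoromethyl member the barrier in electronic energy is 8.5 kcal/mol, for the dimethoxyboryl member it is 5.9 kcal/mol: the dimethoxyboryl member has the lower barrier, by 2.6 kcal/mol.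

In free energy the calculation gives 20.2 kcal/mol for the trifluoromethyl member and 18.3 kcal/mol for the dimethoxyboryl member: the dimethoxyboryl member has the lower barrier, by 1.9 kcal/mol.

The change from electronic energy to free energy moves the trifluoromethyl member's barrier by +11.7 kcal/mol and the dimethoxyboryl member's by +12.4 kcal/mol; the dimethoxyboryl member's barrier less the trifluoromethyl member's makes a gap of -2.6 kcal/mol before the change and of -1.9 kcal/mol after, a move of 0.7 kcal/mol.

With 244 pairs of 171 reactions of this class counted, by size, the median move is 12.2 kcal/mol for a barrier and 0.6 kcal/mol for a gap, and eight gaps of ten move by 1.3 kcal/mol or less; of the 130 pairs whose gap is called in electronic energy, the order in free energy is the same in 106, the reverse in 1 and too close to call in 23; this pair is among those counted.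

If a further pair of this class is in question, the gap in free energy is estimated as the gap in electronic energy, plus or minus 1.3 kcal/mol in eight cases of ten; against a gap's 0.6 kcal/mol, a barrier's own median move is 12.2 kcal/mol: twice as much or more; none of these numbers says how accurate the harmonic treatment is.

For this pair the gap's move is 0.7 kcal/mol: within the 1.3 kcal/mol that covers eight cases of ten; and the order stands: the lower barrier is the dimethoxyboryl member's in electronic energy and in free energy.

How often such an estimate holds was counted on some computed cases of the class; for further cases it may hold less often.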